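The forecaster could see the drawn structures and the bonds that change, and it could see no number of the calculation. The drawing is this: `Fc1c(c2c([c:3]([F:5])c1F)c(cn2CC1CCOCC1)C(=O)C1C(C)(C)C1(C)C)F.c1n[n-:8]cc1>>C(C1CCOCC1)n1cc(C(=O)C2C(C)(C)C2(C)C)c2[c:3](c(F)c(c(F)c12)F)-[n:8]1cccn1.[F-:5]`. The change drawn is an attack by an anion at an aromatic carbon that bears a halogen.

What can be read off it? The substrate has four fluorines on its benzo ring, and F5 sits on C3. The neighbouring pyrrole ring carries a ketone whose other side is a tetramethylcyclopropyl group. The pyrazolide is a five-membered ring. Its negative charge is drawn on N8. C3-N8 forms and C3-F5 breaks.

What has to be known, then? Three things: the height of the barrier and the lengths of these two bonds at the saddle point.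

The forecaster assumed one transition state for both bond changes. The forecaster reasoned that the other ring fluorines and the acyl group should activate C3. The ring nitrogen was thought to offset this slightly. The forecaster judged the pyrazolide only moderately basic, and it reasoned that the anion would be bare in the gas phase. Fluoride should leave poorly in the gas phase, so the highest point should lie where C3-F5 is substantially stretched. The attraction between the two partners should add to the barrier as well. At the transition state C3 should stand roughly balanced between the two groups. The forecaster expected C3-N8 to be clearly longer than in the product, and it expected C3-F5 to be clearly stretched beyond its value in the reactant. The forecaster concluded with one figure for the barrier and one length for each bond.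

Can such reasoning be checked? The neural network potential OrbMol v2 yielded both geometries and energies. The measure is gas-phase free energy (298 K, 1 atm, Grimme's treatment of low modes), from the two partners' complex.

How high, then, is the climb? The calculation yields a barrier that comes to 19.0 kcal/mol. The blind forecast of 14.0 kcal/mol for the barrier lay 5.0 kcal/mol too low. The balance of the whole step is a reaction energy that comes to -3.2 kcal/mol from one end of the path to the other, the products staying together as one complex. The start is one located arrangement of the partners, in one conformer, which need not be the lowest.

How far has each bond changed at the saddle point? Bond orders (Wiberg) and charges were taken from GFN2-xTB. The two bonds show a C3-N8 bond order of 0.45 at the saddle point and a C3-F5 bond order of 0.93. And the charge on the two partners? The pyrazolide has given up electron density at the saddle point, and the substrate has taken up electron density at the transition state.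

Lengths remain to be asked about. For the new bond, two pictures count: the product has C3-N8 measuring 1.41 Å at the path's product end, and the saddle point has C3-N8 at 1.89 Å at the transition state. The guess of 1.72 Å for C3-N8 lay 0.17 Å too short. What of the bond to fluorine? The reactant has C3-F5 measuring 1.34 Å at the reactant end, and the saddle point has a C3-F5 length of 1.38 Å in the transition state. The forecast of 1.70 Å for C3-F5 proved 0.32 Å too long. The potential was trained to match ωB97M-V in def2-TZVPD. One shift fitted to DFT on steps of this kind lowered the energy of the saddle point by three tenths of a kcal/mol.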